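`CC(C)/[CH:4]=[S+:3]/[O-:7].Fc1c(F)c(F)c([CH:5]=[CH2:2])c(F)c1F`

An isopropyl group sits on C4 in `CC(C)/[CH:4]=[S+:3]/[O-:7].Fc1c(F)c(F)c([CH:5]=[CH2:2])c(F)c1F>>CC(C)[C@H:4]1[S:3][O:7][C@@H:5](c2c(F)c(F)c(F)c(F)c2F)[CH2:2]1`, and C4 carries a double bond to S3, which in turn bears O7. As drawn, S3 has a formal positive charge and O7 a formal negative one. In the alkene, a pentafluorophenyl group stands on C5, and C2 is a methylene end.

The step drawn here, read from left to right, is a 1,3-dipolar cycloaddition of a sulfine (a thiocarbonyl oxide) to an alkene.

Which bonds change can be read from the two sides. Two bonds form, C4-C2 and O7-C5. C4-S3 and C2-C5 each drop to a single bond. The product, `CC(C)[C@@H:4]1[CH2:2][C@H:5](c2c(F)c(F)c(F)c(F)c2F)[O:7][S:3]1`, holds a five-membered ring of C4, S3, O7, C5 and C2, with the isopropyl group still on C4 and the pentafluorophenyl group still on C5.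

What lies between the two sides? At the saddle point the reacting atoms form a ring of five atoms, and the transition state is endo. This saddle point and the minima on both sides were optimised at B3LYP-D3(BJ)/def2-SVP, in the gas phase. Every other level used here is a single point on those geometries. Two questions are open: how high is the barrier at the level of the geometries, and how far does the number differ at the other levels?

Take the level of the geometries. Barriers are counted from the separated molecules; unless something else is named they are given in electronic energy, in the gas phase, at B3LYP-D3(BJ)/def2-SVP. The calculation gives a 3.8 kcal/mol barrier in electronic energy above the separated molecules at B3LYP-D3(BJ)/def2-SVP in the gas phase. For the step from one side to the other it has a reaction energy of -42.1 kcal/mol in electronic energy between the separate, relaxed molecules of the two sides at B3LYP-D3(BJ)/def2-SVP in the gas phase.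

The next level keeps this functional and takes another basis set. What does the barrier come to there? On those geometries the calculation has a 13.4 kcal/mol barrier in electronic energy above the separated molecules at B3LYP-D3(BJ)/def2-TZVP//B3LYP-D3(BJ)/def2-SVP in the gas phase. Beside it stands a reaction energy of -24.5 kcal/mol in electronic energy between the separate, relaxed molecules of the two sides at B3LYP-D3(BJ)/def2-TZVP//B3LYP-D3(BJ)/def2-SVP in the gas phase. Going from B3LYP-D3(BJ)/def2-SVP to B3LYP-D3(BJ)/def2-TZVP//B3LYP-D3(BJ)/def2-SVP, in electronic energy in the gas phase, raises the barrier, counted from the separated molecules, by 9.6 kcal/mol.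

Another functional comes next, with two basis sets, and the question is the same for each. What does the first of the two give? On the same geometries the calculation has an 8.5 kcal/mol barrier in electronic energy above the separated molecules at M06-2X/6-31G(d)//B3LYP-D3(BJ)/def2-SVP in the gas phase. Beside it stands a reaction energy of -50.7 kcal/mol in electronic energy between the separate, relaxed molecules of the two sides at M06-2X/6-31G(d)//B3LYP-D3(BJ)/def2-SVP in the gas phase. Going from B3LYP-D3(BJ)/def2-SVP to M06-2X/6-31G(d)//B3LYP-D3(BJ)/def2-SVP, in electronic energy in the gas phase, raises the barrier, counted from the separated molecules, by 4.7 kcal/mol.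

How high is the barrier with the second basis set? On those same geometries there is a 10.4 kcal/mol barrier in electronic energy above the separated molecules at M06-2X/6-311+G(d,p)//B3LYP-D3(BJ)/def2-SVP in the gas phase. Beside it stands a reaction energy of -45.4 kcal/mol in electronic energy between the separate, relaxed molecules of the two sides at M06-2X/6-311+G(d,p)//B3LYP-D3(BJ)/def2-SVP in the gas phase. Going from B3LYP-D3(BJ)/def2-SVP to M06-2X/6-311+G(d,p)//B3LYP-D3(BJ)/def2-SVP, in electronic energy in the gas phase, raises the barrier, counted from the separated molecules, by 6.6 kcal/mol. Outside that comparison, ωB97M-V/def2-TZVP, which benchmarks usually find more accurate, gives this step a barrier of 16.4 kcal/mol and a reaction energy of -34.9 kcal/mol on the same geometries.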